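What the forecaster could see was the reaction as drawn: `C[Si](C)(C)[C:7]([CH2:6][C@@H:4](F)[CH:9]=[CH2:2])=[CH2:5]>>C[Si](C)(C)[C:7](=[CH2:6])[CH2:5][CH2:2]/[CH:9]=[CH:4]/F`. It could see the bonds that change, the level, the medium and the question put to it. It could see no result of the calculation, neither an energy nor a distance.

What do the structures show? The reactant is an open chain. C4 carries the fluorine and is joined to C6 and to C9, and C9 is double-bonded to C2. C6 is joined to C7, which carries the trimethylsilyl group and is double-bonded to C5. C2-C5 forms and C4-C6 breaks. C9-C4 rises to a double bond, C6-C7 rises to a double bond, and C2-C9 and C7-C5 each drop to a single bond. The reacting atoms form a ring of six atoms. In the product C4 carries the fluorine on the new double bond to C9.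

The step drawn here, read from left to right, is a Cope rearrangement.

How high should the barrier be? The forecaster pictured a boat transition state. It reasoned that the boat would suffer from eclipsing. It reasoned that an antibonding interaction between the central carbons C9 and C7 would add to the cost. The barrier should then stand above that of a chair path. The forecaster judged that the silyl group on C7 would mildly stabilise the delocalised transition state. It assumed that the size of the group would roughly cancel this gain.

How long should the two changing bonds be at the transition state? The fluorine on C4 was thought to weaken C4-C6 slightly. The forecaster expected C4-C6 to be stretched a bit more than C2-C5 would be compressed. A boat should also give distances somewhat longer than a chair would.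

Where on the path should the transition state lie? The forecaster expected a terminal alkene to give way to a more substituted internal one. It expected the step to be only mildly exothermic. It assumed that bond making and bond breaking would run roughly in step. The forecaster concluded that the transition state should lie centrally.

Now the calculation, beginning with the height of the climb. What follows is electronic energy at ωB97M-V/def2-TZVP on geometries from B3LYP-D3(BJ)/def2-SVP in the gas phase, with each barrier counted from the minimum at the reactant end of the path, wherever nothing else is named. The transition state computed for this step is a boat; the chair lies lower in energy. This step comes out with a 47.5 kcal/mol barrier above the minimum at the reactant end of the path, in electronic energy at ωB97M-V/def2-TZVP//B3LYP-D3(BJ)/def2-SVP in the gas phase. The blind forecast of 40.0 kcal/mol for the barrier in electronic energy above the minimum at the reactant end of the path at ωB97M-V/def2-TZVP//B3LYP-D3(BJ)/def2-SVP in the gas phase turned out 7.5 kcal/mol too low.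

How many stages does the path have? The path has a single stage.

What of the bond that forms? It finishes with a C2-C5 distance of 1.55 Å at the product end of the path. Next comes a C2-C5 distance of 2.22 Å at the transition state. The forecast of 2.08 Å for C2-C5 turned out 0.14 Å too short, which counts as a hit.

What of the bond that breaks? It starts from a C4-C6 distance of 1.53 Å at the reactant end of the path. Next comes a C4-C6 distance of 2.20 Å at the transition state. The forecast of 2.15 Å for C4-C6 turned out 0.05 Å too short, which counts as a hit.

One question remains: how far have the bonds come? Charges are IAO charges and bond orders are Wiberg bond orders in the IAO basis, at B3LYP-D3(BJ)/def2-SVP. The two bonds drawn as forming and breaking show C2-C5 with a bond order of 0.40 at the transition state and C4-C6 with a bond order of 0.39. The other bonds of the ring show C9-C4 with a bond order of 1.42 and C6-C7 with a bond order of 1.46. Beside them stand C2-C9 with a bond order of 1.48 and C7-C5 with a bond order of 1.45. C2-C5 has covered 41% of the way to its product bond order, and C4-C6 has covered 61% of the way to its product bond order. On average the two forming and breaking bonds stand at 51% of their change in bond order, and the calculation gives a synchronicity of 0.80 at the transition state. The blind forecast that the transition state would be central holds: the saddle point is central.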